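In `Clc1ccc([N:4]=[N+:8]=[N-:1])cc1.O=[N+]([O-])[C:5]1=[CH:3]CCC1>>O=[N+]([O-])[C@:5]12CCC[C@H:3]1[N:1]=[N:8][N:4]2c1ccc(Cl)cc1` the bonds to be made are N4-C5 and N1-C3, and nothing is drawn as breaking outright: C5-C3 drops to a single bond, N4-N8 drops to a single bond, and the chain of three nitrogens closes with the two carbons into a new ring of five atoms. A careful reader asks at once what else the same two molecules can do. The molecule `Clc1ccc([N:4]=[N+:8]=[N-:1])cc1` carries the chlorophenyl group on N4, has N8 in the middle of the chain and leaves N1 at the free end. The molecule `O=[N+]([O-])[C:5]1=[CH:3]CCC1` carries the nitro group on C5, and C3 holds a hydrogen; both atoms belong to a ring of five carbons.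

The pairing can be swapped. Then N4-C3 and N1-C5 form, C3-C5 and N4-N8 again drop to single bonds, and the product is `O=[N+]([O-])[C@@:5]12CCC[C@@H:3]1[N:4](c1ccc(Cl)cc1)[N:8]=[N:1]2` in place of `O=[N+]([O-])[C@:5]12CCC[C@H:3]1[N:1]=[N:8][N:4]2c1ccc(Cl)cc1`. Each path takes its name from where the nitro-bearing carbon ends up: at substituted nitrogen, N4, or at terminal nitrogen, N1.

The drawings leave several things open. How far have the new bonds come at each transition state? How high is each barrier? Do the two paths differ in what they release at the end? Distances come before energies here, and the pairing at substituted nitrogen is the place to start.

A distance alone leaves open how much of a bond is there, and computed bond orders answer that; bond orders are Wiberg bond orders in the IAO basis, at B3LYP-D3(BJ)/def2-SVP. At the saddle point of this path, N4-C5 at the transition state of the nitro-bearing carbon at substituted nitrogen path, 2.20 Å, is longer than N1-C3, 2.03 Å. In terms of bond order, N4-C5 has covered 28% of the way to its product bond order at the transition state of the nitro-bearing carbon at substituted nitrogen path, and N1-C3 has covered 42% of the way to its product bond order.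

Does the swapped pairing look any different? N1-C5 at the transition state of the nitro-bearing carbon at terminal nitrogen path, 2.19 Å, is longer than N4-C3, 2.12 Å. In terms of bond order, N4-C3 has covered 36% of the way to its product bond order at the transition state of the nitro-bearing carbon at terminal nitrogen path, and N1-C5 has covered 32% of the way to its product bond order. How are those two percentages to be read against each other? N4-C3 and N1-C5 are about equally far along at the transition state of the nitro-bearing carbon at terminal nitrogen path. And where do the two saddle points stand along their paths? The transition state is early in both paths.

Heights are the next question, and an energy needs its terms laid down: here the level is ωB97M-V/def2-TZVP//B3LYP-D3(BJ)/def2-SVP in the gas phase, energies are told in electronic energy and a barrier is measured from the separated molecules, save where something else is named. Both paths start from the same two molecules, and that makes their barriers directly comparable. How high, then, is each one? The barrier in electronic energy above the separated molecules at ωB97M-V/def2-TZVP//B3LYP-D3(BJ)/def2-SVP in the gas phase on the nitro-bearing carbon at substituted nitrogen path, 15.2 kcal/mol, and that on the nitro-bearing carbon at terminal nitrogen path, 15.3 kcal/mol, are about the same. The gap between them deserves a look of its own, and the barrier in electronic energy above the separated molecules at ωB97M-V/def2-TZVP//B3LYP-D3(BJ)/def2-SVP in the gas phase of the nitro-bearing carbon at terminal nitrogen path and that of the nitro-bearing carbon at substituted nitrogen path lie 0.1 kcal/mol apart, which counts as about the same. Can any verdict rest on a gap of that size? The nitro-bearing carbon at substituted nitrogen path and the nitro-bearing carbon at terminal nitrogen path lie too close to name a winner.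

What of the far side of the barrier, where the two products differ in the placing of the nitro-bearing carbon? The reaction energy in electronic energy between the separate, relaxed molecules of the two sides at ωB97M-V/def2-TZVP//B3LYP-D3(BJ)/def2-SVP in the gas phase on the nitro-bearing carbon at substituted nitrogen path, -34.1 kcal/mol, and that on the nitro-bearing carbon at terminal nitrogen path, -33.4 kcal/mol, are about the same. One check remains, and it repeats the barrier question at the level of the geometries, for the reader to set beside the earlier comparison: the barrier in electronic energy above the separated molecules at B3LYP-D3(BJ)/def2-SVP in the gas phase on the nitro-bearing carbon at substituted nitrogen path, 8.4 kcal/mol, is lower than that on the nitro-bearing carbon at terminal nitrogen path, 9.7 kcal/mol.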